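`O=[N+]([O-])c1ccc([N:5]=[N+:2]=[N-:6])cc1.C[C:9]#[C:8]c1ccoc1`

Study notes, read the drawing before anything else. N5 of the azide carries the nitrophenyl ring, with the nitro group para to it, and N6 is the free end. N2 sits between them and bears the formal positive charge, while N6 bears the formal negative one. On the alkyne, C9 carries a methyl group and C8 carries a furan ring. The step as drawn: `O=[N+]([O-])c1ccc([N:5]=[N+:2]=[N-:6])cc1.C[C:9]#[C:8]c1ccoc1>>C[c:9]1[n:5](-c2ccc([N+](=O)[O-])cc2)[n:2][n:6][c:8]1-c1ccoc1`. The step drawn here, read from left to right, is a 1,3-dipolar cycloaddition of an azide to an alkyne. N5-C9 and N6-C8 are the two bonds that form. In the product, N5 keeps its aryl ring and stands next to the methyl-bearing C9, while the furan-bearing C8 stands next to N6. The transition state has a ring of five atoms, made up of N5, N2, N6, C8 and C9.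

Two questions for these notes: how high is the climb, and where does the step end up?

The forecaster reasoned that the nitro group should make the azide electron-poor. It thought that the furan ring should push density into the triple bond, and that this pairing would bring the barrier down somewhat. The forecaster argued that an internal alkyne should react more slowly than a terminal one, since both carbons would have to bend their substituents back. For the energy of the whole step, a strongly negative value was expected, since two new bonds and an aromatic ring would replace an alkyne bond and the weak azide bonding. The forecaster assumed that lost conjugation between furan ring and alkyne would trim that value. It thought that a twist of the aryl ring beside the methyl group would trim it as well.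

Here the level is ωB97M-V/def2-TZVP//B3LYP-D3(BJ)/def2-SVP in the gas phase, energies are told in electronic energy and a barrier is measured from the separated molecules, save where something else is named. On that footing the calculation gives a 21.3 kcal/mol barrier at ωB97M-V/def2-TZVP//B3LYP-D3(BJ)/def2-SVP in the gas phase, in electronic energy, above the separated molecules. As to the height, the blind forecast of 25.0 kcal/mol for the barrier in electronic energy above the separated molecules at ωB97M-V/def2-TZVP//B3LYP-D3(BJ)/def2-SVP in the gas phase was 3.7 kcal/mol too high.

The complex that the two partners form is the other place to start. From there the saddle point stands at a 28.0 kcal/mol barrier at ωB97M-V/def2-TZVP//B3LYP-D3(BJ)/def2-SVP in the gas phase, in electronic energy, above the complex of the two partners.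

Now the distance between the two zeros, taken at the level of the optimisation. Counted from the complex of the two partners the barrier in electronic energy at B3LYP-D3(BJ)/def2-SVP in the gas phase is 8.5 kcal/mol higher than counted from the separated molecules. The depth of the complex is no sharp number here: in a double-zeta basis close partners borrow each other's basis functions, and that lowers both the complex and the transition state by a few kcal/mol against the separated molecules.

Next, the same geometries under other functionals and basis sets. Side by side, the barrier in electronic energy above the separated molecules in the gas phase, always with the saddle point and the minima on both sides as optimised at B3LYP-D3(BJ)/def2-SVP, comes to 15.1 kcal/mol at B3LYP-D3(BJ)/def2-SVP, 21.5 kcal/mol at M06-2X/6-311+G(d,p), 23.4 kcal/mol at ωB97X-D/def2-TZVP and 21.3 kcal/mol at ωB97M-V/def2-TZVP. Two of these steps are worth keeping as shifts. In electronic energy in the gas phase, the change from B3LYP-D3(BJ)/def2-SVP to M06-2X/6-311+G(d,p)//B3LYP-D3(BJ)/def2-SVP raises the barrier, counted from the separated molecules, by 6.4 kcal/mol. In electronic energy in the gas phase, the change from B3LYP-D3(BJ)/def2-SVP to ωB97X-D/def2-TZVP//B3LYP-D3(BJ)/def2-SVP raises the barrier, counted from the separated molecules, by 8.3 kcal/mol.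

Continuum solvent comes at the end of the list. For acetonitrile, at B3LYP-D3(BJ)/def2-SVP, in electronic energy, a conductor-like polarizable continuum model of acetonitrile in place of the gas phase raises the barrier, counted from the separated molecules, by 1.9 kcal/mol. The second model of that solvent agrees in form: at B3LYP-D3(BJ)/def2-SVP, in electronic energy, the SMD (solvation model based on density) continuum model of acetonitrile in place of the gas phase raises the barrier, counted from the separated molecules, by 1.1 kcal/mol. For toluene, at B3LYP-D3(BJ)/def2-SVP, in electronic energy, a conductor-like polarizable continuum model of toluene in place of the gas phase raises the barrier, counted from the separated molecules, by 1.1 kcal/mol. With the other model, at B3LYP-D3(BJ)/def2-SVP, in electronic energy, the SMD (solvation model based on density) continuum model of toluene in place of the gas phase moves the barrier, counted from the separated molecules, by 0.3 kcal/mol: the two values count as about the same.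

Now the end of the path, where the triazole ring stands closed. The optimisation level has a reaction energy of -59.1 kcal/mol at B3LYP-D3(BJ)/def2-SVP in the gas phase, in electronic energy, between the minima at the two ends of the path. The single points give a reaction energy of -62.5 kcal/mol at ωB97M-V/def2-TZVP//B3LYP-D3(BJ)/def2-SVP in the gas phase, in electronic energy, between the minima at the two ends of the path. The calculation also has a reaction energy of -69.1 kcal/mol at ωB97M-V/def2-TZVP//B3LYP-D3(BJ)/def2-SVP in the gas phase, in electronic energy, between the separate, relaxed molecules of the two sides. The blind forecast of -57.0 kcal/mol for the reaction energy in electronic energy between the separate, relaxed molecules of the two sides at ωB97M-V/def2-TZVP//B3LYP-D3(BJ)/def2-SVP in the gas phase was 12.1 kcal/mol too high.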